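The ylide `C/[N+:4]([CH2-:1])=[CH:3]/C#N` carries a methyl group on N4, a cyano group on C3 and nothing but hydrogen on the methylene end C1, which is drawn with the negative formal charge next to the positive N4. The alkene `FC(F)(F)C(F)(F)[CH:5]=[CH2:7]` has a pentafluoroethyl group on C5 and an unsubstituted methylene end C7. In the product `C[N:4]1[CH2:1][CH2:7][C@@H:5](C(F)(F)C(F)(F)F)[C@@H:3]1C#N` the bond C3-C5 forms and the bond C1-C7 forms, while C5-C7 and C3-N4 each drop to a single bond; the result as drawn is a five-membered ring in which the cyano-bearing carbon and the fluoroalkyl-bearing carbon are neighbours. The transition state of the step has the endo shape.

From the structures alone, the forecaster reasoned that an ylide of this kind should be a high-energy partner with a small gap to an ordinary alkene. The climb was therefore expected to be short. The forecaster thought that the cyano group would steady the ylide somewhat, and it reasoned that the fluoroalkyl group would draw electron density from the alkene without conjugating to it. For the reaction energy, the forecaster argued that trading two pi bonds for two sigma bonds and quenching the separated charges should release much energy, tempered, it thought, by the loss of the cyano conjugation.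

A convention comes before any energy: energies are given in electronic energy at ωB97M-V/def2-TZVP//B3LYP-D3(BJ)/def2-SVP in the gas phase, unless something else is named, and a barrier is counted from the separated molecules. For the saddle point the calculation finds a barrier of -2.2 kcal/mol in electronic energy above the separated molecules at ωB97M-V/def2-TZVP//B3LYP-D3(BJ)/def2-SVP in the gas phase. Set against this value, the blind forecast of 9.0 kcal/mol for the barrier in electronic energy above the separated molecules at ωB97M-V/def2-TZVP//B3LYP-D3(BJ)/def2-SVP in the gas phase came out 11.2 kcal/mol too high. The ring closure itself comes with a reaction energy of -64.7 kcal/mol in electronic energy between the separate, relaxed molecules of the two sides at ωB97M-V/def2-TZVP//B3LYP-D3(BJ)/def2-SVP in the gas phase. The blind forecast of -47.0 kcal/mol for the reaction energy in electronic energy between the separate, relaxed molecules of the two sides at ωB97M-V/def2-TZVP//B3LYP-D3(BJ)/def2-SVP in the gas phase came out 17.7 kcal/mol too high.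

The same saddle point can be counted from another starting point. The two partners form a complex on the way in, and from there the optimised structures give a barrier of 5.0 kcal/mol in electronic energy above the complex of the two partners at ωB97M-V/def2-TZVP//B3LYP-D3(BJ)/def2-SVP in the gas phase. At the level of the geometries, counted from the complex of the two partners the barrier in electronic energy at B3LYP-D3(BJ)/def2-SVP in the gas phase is 10.3 kcal/mol higher than counted from the separated molecules. One caution: in a basis of this size each partner borrows the other's basis functions once the two are close, which lowers the complex and the transition state by a few kcal/mol against the separated molecules (basis-set superposition).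

The next variable is the level of theory on fixed geometries: the barrier in electronic energy above the separated molecules in the gas phase, always with the saddle point and the minima on both sides as optimised at B3LYP-D3(BJ)/def2-SVP, comes to -7.0 kcal/mol at B3LYP-D3(BJ)/def2-SVP, -7.7 kcal/mol at B3LYP-D3(BJ)/6-31G(d), -2.0 kcal/mol at B3LYP-D3(BJ)/def2-TZVP, -2.5 kcal/mol at ωB97X-D/6-311+G(d,p) and -2.2 kcal/mol at ωB97M-V/def2-TZVP. Taken one at a time against the geometry's own level, in electronic energy in the gas phase, the change from B3LYP-D3(BJ)/def2-SVP to B3LYP-D3(BJ)/6-31G(d)//B3LYP-D3(BJ)/def2-SVP moves the barrier, counted from the separated molecules, by 0.7 kcal/mol, which counts as about the same. With the triple-zeta basis, in electronic energy in the gas phase, the change from B3LYP-D3(BJ)/def2-SVP to B3LYP-D3(BJ)/def2-TZVP//B3LYP-D3(BJ)/def2-SVP raises the barrier, counted from the separated molecules, by 5.0 kcal/mol. With the other functional, in electronic energy in the gas phase, the change from B3LYP-D3(BJ)/def2-SVP to ωB97X-D/6-311+G(d,p)//B3LYP-D3(BJ)/def2-SVP raises the barrier, counted from the separated molecules, by 4.5 kcal/mol.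

The medium comes last. For toluene, going from the gas phase to a conductor-like polarizable continuum model of toluene at B3LYP-D3(BJ)/def2-SVP, in electronic energy, raises the barrier, counted from the separated molecules, by 1.6 kcal/mol, and going from the gas phase to the SMD (solvation model based on density) continuum model of toluene at B3LYP-D3(BJ)/def2-SVP, in electronic energy, raises the barrier, counted from the separated molecules, by 1.6 kcal/mol. For acetonitrile, going from the gas phase to a conductor-like polarizable continuum model of acetonitrile at B3LYP-D3(BJ)/def2-SVP, in electronic energy, raises the barrier, counted from the separated molecules, by 3.0 kcal/mol, and going from the gas phase to the SMD (solvation model based on density) continuum model of acetonitrile at B3LYP-D3(BJ)/def2-SVP, in electronic energy, raises the barrier, counted from the separated molecules, by 2.6 kcal/mol.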